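Bonds to break in `F[C@@H:5]1[CH2:7][C@H:2]2[CH:8]=[CH:11][C@@H:9]1[CH:6]=[CH:1]2>>F[CH:5]=[CH2:7].[cH:2]1[cH:8][cH:11][cH:9][cH:6][cH:1]1`: C2-C7 and C9-C5; no new bond joins atoms that start apart. As drawn, from left to right, this step is a retro-Diels-Alder loss of an alkene from a bicyclooctadiene to an arene. The reactant has two bridgehead carbons, C2 and C9, each bearing one hydrogen, and three bridges join them: an alkene bridge of C8 and C11, with C8 on C2 and C11 on C9; an alkene bridge of C1 and C6, with C1 on C2 and C6 on C9; and a saturated bridge of C7 and C5, with C7 on C2 and C5 on C9. C7 is a methylene, and C5 bears the fluorine and one hydrogen. The C5-C7 bond rises to a double bond, which makes fluoroethene. The new ring is benzene, on C2, C8, C11, C9, C6 and C1, with one hydrogen on each carbon. The geometries come from B3LYP-D3(BJ)/def2-SVP; the barriers, electronic energies in the gas phase, count from the reactant at its lowest located minimum. 32.6 kcal/mol at B3LYP/def2-SVP, 31.6 kcal/mol at B3LYP-D3(BJ)/def2-SVP: this step's barrier moves by -1.0 kcal/mol between the two. Over 124 steps of the class, computed alike, that change has a median of -1.1 kcal/mol; its middle eight tenths run from -1.5 kcal/mol to -0.8 kcal/mol: this step lies inside that span. What carries over to a next step computed alike is the barrier at B3LYP/def2-SVP plus the class's median, with an allowance of 0.4 kcal/mol, as an estimate of the barrier at B3LYP-D3(BJ)/def2-SVP: eight of ten or more of the counted steps lay inside. Left as it stands, this step's 32.6 kcal/mol at B3LYP/def2-SVP lies 1.0 kcal/mol from its barrier at B3LYP-D3(BJ)/def2-SVP; the sum with the median, 31.5 kcal/mol, is 0.1 kcal/mol off, within the allowance. This step belongs to the 124 steps counted.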